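`C=CC[N+:5](=[CH2:3])[O-:8].CO/[CH:6]=[CH:4]/C`

The bonds to make are C3-C4 and O8-C6, and the drawing to read them from is `C=CC[N+:5](=[CH2:3])[O-:8].CO/[CH:6]=[CH:4]/C>>C=CC[N:5]1[CH2:3][C@@H:4](C)[C@H:6](OC)[O:8]1`.

As drawn, from left to right, this step is a 1,3-dipolar cycloaddition of a nitrone to an alkene.

The left-hand side holds two molecules. The nitrone carries an allyl group on N5, has a methylene end as C3, and has O8 as its oxygen; N5 bears the formal plus charge and O8 the formal minus charge. The alkene is a propene with a methoxy group on its end carbon: C6 bears the methoxy group and one hydrogen, C4 bears the methyl group and one hydrogen, and the two groups stand trans across C4-C6 as drawn.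

The right-hand side holds one neutral molecule, and no bond is drawn as broken outright. C3-N5 drops to a single bond, and C4-C6 drops to a single bond. The new bond C3-C4 joins the methylene carbon of the nitrone to the methyl-bearing alkene carbon, and the new bond O8-C6 joins the nitrone oxygen to the methoxy-bearing carbon. The product is a five-membered ring of N5, C3, C4, C6 and O8. C6 now carries two oxygens, O8 and the methoxy oxygen, and C4 and C6 are stereocentres, each with its configuration drawn.

Electronic energies in the gas phase are used throughout; by reaction energy is meant the difference between the separate, relaxed molecules of the two sides; one set of geometries, optimised at B3LYP-D3(BJ)/def2-SVP, serves both levels. From B3LYP-D3(BJ)/def2-SVP to ωB97M-V/def2-TZVP this step's reaction energy goes from -36.6 kcal/mol to -40.9 kcal/mol; that is a shift of -4.3 kcal/mol. Within the class, over 482 counted steps, the same change of level shifts the reaction energy by -3.8 kcal/mol in the median, by -6.0 kcal/mol to -2.4 kcal/mol in eight of ten; this step, one of those counted, lies inside that span. On a further step of the class, the estimate of the reaction energy at ωB97M-V/def2-TZVP is the value at B3LYP-D3(BJ)/def2-SVP less 3.8 kcal/mol, give or take 2.2 kcal/mol, as far as that span reaches from the median; what the margin covers is the shift's spread among the counted steps, not the error of either level. On this step: -36.6 kcal/mol less 3.8 kcal/mol gives -40.4 kcal/mol, where ωB97M-V/def2-TZVP gives -40.9 kcal/mol, a gap of 0.5 kcal/mol, inside the margin.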